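`[Pd+:3](<-[P:6](C(C)(C)C)(C(C)(C)C)C(C)(C)C)([c:2]1c(C)nc2c(c(c(C(=O)NNC(=S)Nc3ccccc3)cn2CC)=O)c1)<-[OH:1][B-:5](O)([c:4]1cccs1)O`

Two aryl groups are present: a fused pair of six-membered rings, carrying a methyl group, an ethyl group and a thiourea-ending side chain, is bound to Pd3 through C2, and the thienyl ring is bound to B5 through C4. `[Pd+:3](<-[P:6](C(C)(C)C)(C(C)(C)C)C(C)(C)C)([c:2]1c(C)nc2c(c(c(C(=O)NNC(=S)Nc3ccccc3)cn2CC)=O)c1)<-[OH:1][B-:5](O)([c:4]1cccs1)O>>[Pd:3]([c:4]1cccs1)(<-[OH:1][B:5](O)O)(<-[P:6](C(C)(C)C)(C(C)(C)C)C(C)(C)C)[c:2]1cc2c(=O)c(cn(c2nc1C)CC)C(NNC(=S)Nc1ccccc1)=O` The step is a transmetalation from boron to palladium. C4 leaves B5 for Pd3. Pd3 also holds O1 and P6, while B5 holds O1 and two further hydroxyl groups. P6 belongs to tri-tert-butylphosphine. C4 already touches Pd3 at the start, though the drawing shows no bond between the two. In the final form, Pd3 holds C2, C4, P6 and O1, and O1 stays on B5 beside the other two hydroxyl groups. OrbMol v2 (a neural network potential) yielded both energies and geometries.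

The forecaster saw a cationic palladium holding a strongly bound aryl group, the bulky phosphine and the hydroxyl oxygen O1, and judged that C4, already leaning on Pd3 opposite P6, made the start a pre-organised ring through Pd3, O1, B5 and C4. It reasoned that little reorganisation was needed, as the electron-rich thienyl ipso carbon was a good nucleophile toward the electrophilic metal, and the electron pair of C4 only had to shift from B5 to Pd3 while B5 relaxed from tetrahedral to planar and stayed attached through O1. It took the main cost to be stretching an already activated carbon-boron bond, and it allowed that the tert-butyl groups added some strain while also favouring the low-coordinate geometry, which led it to a modest barrier. It judged the end strongly favoured: the charge separation between cationic palladium and anionic borate vanished in the gas phase, a strong palladium-carbon bond formed, and neutral boric acid remained as a weak oxygen donor. Against this it charged some cost for placing the thienyl opposite the phosphine and for the cis arrangement of the two carbon groups. With so exothermic a step, it placed the saddle fairly early to middling, with the distance from Pd3 to C4 already near bonding and the bond C4-B5 well stretched.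

The potential stands in for ωB97M-V in def2-TZVPD. At the saddle point C4 stands opposite P6, and O1 opposite C2. The angle P6-Pd3-C4 is 173° in the transition structure and 174° after the step. Pd3-C4 is 2.16 Å in the transition state, against 2.33 Å before the step and 2.03 Å after the step. On the forming bond at the saddle point the forecaster offered 2.17 Å, which is 0.01 Å too long. C4-B5 passes from 1.67 Å before the step to 1.90 Å at the transition state. For the breaking bond at the transition state the forecast was 1.88 Å, 0.02 Å too short. Pd3-P6 measures 2.38 Å at the transition state, against 2.33 Å before the step and 2.46 Å after the step. Pd3-C2 is 1.97 Å before the step, 1.98 Å at the saddle and 1.98 Å after the step. At the transition state the sum of the three oxygen-boron-oxygen angles at B5 comes to 339°; it is 331° before the step and 360° after the step.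

Gas-phase electronic energy is meant, counted from the first minimum. The step passes through a saddle point 5.3 kcal/mol above the start. The path was followed from one initial conformer. The guess for the barrier, 9.0 kcal/mol, was 3.7 kcal/mol too high. Counted from the start, the final form is 8.9 kcal/mol lower. The final form faces a barrier of 14.2 kcal/mol for the way back. For end minus start the forecast stood at -18.0 kcal/mol, 9.1 kcal/mol too low. This is one step of the cycle, from a complex taken as formed.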